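`O=[C:8]([N:9]=[N+:4]=[N-:2])[C:3]1(c2ccco2)CC1>>[N:2]#[N:4].O=[C:8]=[N:9][C:3]1(c2ccco2)CC1`

`COC[C:3]1([C:8](=O)[N:9]=[N+:4]=[N-:2])CC1>>COC[C:3]1([N:9]=[C:8]=O)CC1.[N:4]#[N:2]`

The two reactions shown share their class: either one, taken from left to right as drawn, is a Curtius rearrangement.

Both reactions share one reacting core, and in both the left-hand side is a single molecule, an acyl azide. C3 is one of the three carbons of a cyclopropane ring and is bonded to the carbonyl carbon C8, which carries the azide chain of N9, N4 and N2, with N9 on C8 and N2 at the free end. The right-hand side holds two molecules: an isocyanate, with N9 on C3 and the oxygen at the end of the chain on C8, and molecular nitrogen, made of N4 and N2. C3-N9 forms and is the new bond of the right-hand side. C3-C8 breaks, and N9-N4 breaks. C8-N9 rises to a double bond, and N4-N2 rises to a triple bond. The one group that differs stands on C3: the 2-furyl member has a furan ring bonded there through a ring carbon, and the methoxymethyl member has a methoxymethyl group bonded there through its methylene carbon. C3 is itself an atom whose bonds change. On the left-hand side the group therefore stands on the atom that holds C8, and on the right-hand side on the atom that holds N9.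

Either member's reaction energy is a difference between the separate, relaxed molecules of the two sides: right-hand side less left-hand side; the structures of reactants and products were optimised once, in the gas phase, and both media use them; a difference of 1.0 kcal/mol or less is too close to call; above that, the lower reaction energy is the more negative or less positive one; what is compared throughout is the electronic reaction energy at B3LYP-D3(BJ)/def2-SVP. The reaction energies in the gas phase are -41.4 kcal/mol (the 2-furyl member) and -41.7 kcal/mol (the methoxymethyl member): a difference of 0.3 kcal/mol, too close to call. Taken in a conductor-like polarizable continuum model of acetonitrile, the reaction energy is -40.8 kcal/mol in the 2-furyl member's case and -42.6 kcal/mol in the methoxymethyl member's; the two differ by 1.8 kcal/mol, with the methoxymethyl member the lower. The difference, the methoxymethyl member's reaction energy less the 2-furyl member's, is itself a reaction energy: that of a formal exchange, the methoxymethyl member's reaction run forwards and the 2-furyl member's run backwards. As the medium changes, the 2-furyl member's reaction energy shifts by +0.6 kcal/mol, the methoxymethyl member's by -0.9 kcal/mol; the difference between the two changes by 1.5 kcal/mol, from -0.3 kcal/mol to -1.8 kcal/mol. For 297 counted pairs from 203 reactions of the class, by size, reaction energies shift by 0.6 kcal/mol in the median and differences change by 0.4 kcal/mol; eight in ten differences change by no more than 0.9 kcal/mol; of 148 pairs with a lower member in the gas phase, that member is still the lower in the conductor-like model of acetonitrile in 124, the other one in none, and the call is too close in 24; this pair is one of the pairs counted for the class. For a pair of the class that was not counted, the difference in the gas phase is kept as the estimate in the conductor-like model of acetonitrile, with 0.9 kcal/mol either way covering eight cases out of ten; the ranking is kept in 124 of 148 ranked pairs; single reaction energies are shifted more, but less than twice as much: 0.6 kcal/mol against 0.4 kcal/mol in the median; the accuracy of the continuum model is not what these counts test. For this pair the rule is off by 1.5 kcal/mol, a miss outside the 0.9 kcal/mol that covers eight pairs in ten; the call is too close in the gas phase; in the conductor-like model of acetonitrile the lower reaction energy belongs to the methoxymethyl member.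

How often such an estimate holds was counted on some computed cases of the class; for further cases it may hold less often.

On the same geometries the more reliable ωB97M-V/def2-TZVP gives gas-phase reaction energies of -50.8 kcal/mol for the 2-furyl member and -51.2 kcal/mol for the methoxymethyl member.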